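`[CH:9]#[N+:7][O-:6].c1coc([CH:8]=[O:1])n1>>c1coc([C@H:8]2[O:6][N:7]=[CH:9][O:1]2)n1`

`FC(F)(F)[C:9]#[N+:7][O-:6].c1coc([CH:8]=[O:1])n1>>FC(F)(F)[C:9]1=[N:7][O:6][C@@H:8](c2ncco2)[O:1]1`

The pair shown is made of two reactions of a single class: from left to right as drawn, a 1,3-dipolar cycloaddition of a nitrile oxide to a carbonyl group each time.

Notes to self. Same in both reactions: the aldehyde on the left-hand side, a five-membered ring with one ring oxygen and one ring nitrogen, and, on the ring carbon between those two, the carbonyl carbon C8, double-bonded to O1. Its partner on the left is a nitrile oxide, the chain C9, N7, O6, with a triple bond C9-N7, a formal plus charge on N7 and a formal minus charge on O6. C9 ends that chain and carries the one group that differs: a hydrogen in the hydrogen member, a trifluoromethyl group in the trifluoromethyl member. Each right-hand side is a single molecule with a new five-membered ring running C8, O6, N7, C9, O1. Two bonds are new there: C9-O1 and O6-C8. Nothing between two labelled atoms is gone outright, but C9-N7 drops to a double bond, O1-C8 drops to a single bond, and the formal charges on N7 and O6 are gone. On the right the varied group still stands on C9, now the ring carbon between N7 and O1: on both sides it sits directly on an atom whose bonds change.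

Right-hand side less left-hand side, taken between the separate, relaxed molecules of the two sides: that is either member's reaction energy; reactants and products keep the structures optimised at B3LYP-D3(BJ)/def2-SVP, at whichever level their energy is computed; lower means more negative or less positive, and a lower member is named only where the two differ by more than 1.0 kcal/mol; the reaction energies compared are electronic ones, for the gas phase. The reaction energies at M06-2X/def2-TZVP are -35.7 kcal/mol (the hydrogen member) and -38.7 kcal/mol (the trifluoromethyl member), so that the trifluoromethyl member lies 3.0 kcal/mol lower. At ωB97M-V/def2-TZVP the reaction energy of the hydrogen member is -37.1 kcal/mol and that of the trifluoromethyl member -40.2 kcal/mol, so that the trifluoromethyl member lies 3.1 kcal/mol lower. The difference, the trifluoromethyl member's reaction energy less the hydrogen member's, is what a formal exchange would cost or give: the trifluoromethyl member's reaction forwards together with the hydrogen member's backwards. On going from M06-2X/def2-TZVP to ωB97M-V/def2-TZVP the reaction energy of the hydrogen member shifts by -1.4 kcal/mol, the one of the trifluoromethyl member by -1.5 kcal/mol; the difference between the two changes by 0.1 kcal/mol, from -3.0 kcal/mol to -3.1 kcal/mol. For this class the count runs over 42 pairs, which draw on 42 reactions: the median shift of a reaction energy is 1.8 kcal/mol in size, the median change of a difference 1.2 kcal/mol; eight in ten differences change by 1.5 kcal/mol or less; ranking is possible at M06-2X/def2-TZVP for 39 pairs: at ωB97M-V/def2-TZVP the ranking comes out the same in 39, opposite in none, too close to call in none; that count includes this pair. For a pair of the class that was not counted, carry the difference at M06-2X/def2-TZVP over unchanged; eight times out of ten the difference at ωB97M-V/def2-TZVP lies within 1.5 kcal/mol of that; the ranking is kept in 39 of 39 ranked pairs; for a single reaction energy the median shift is 1.8 kcal/mol, above the difference's 1.2 kcal/mol yet under two times that; the counts compare one setting with the other and give no verdict on either level. Held against that rule, this pair's difference changes by 0.1 kcal/mol, within the rule's 1.5 kcal/mol; the trifluoromethyl member stays the lower member, at M06-2X/def2-TZVP and at ωB97M-V/def2-TZVP.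

How often such an estimate holds was counted on some computed cases of the class; for further cases it may hold less often.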